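In `[CH:1]#[N+:2][O-:9].FC(F)(F)[N:8]=[CH2:3]>>FC(F)(F)[N:8]1[CH:1]=[N:2][O:9][CH2:3]1`, the bonds to be made are C1-N8 and O9-C3. The step drawn here, read from left to right, is a 1,3-dipolar cycloaddition of a nitrile oxide to an imine.

What are the two molecules on the left? In the nitrile oxide `[CH:1]#[N+:2][O-:9]`, C1 carries one hydrogen and a triple bond to N2, which bears the positive formal charge; O9, bonded to N2, bears the negative one. In the imine `[CH2:3]=[N:8]C(F)(F)F`, C3 is a methylene end, double-bonded to N8, and N8 carries the trifluoromethyl group.

What stands on the right? One molecule, `FC(F)(F)[N:8]1[CH:1]=[N:2][O:9][CH2:3]1`: a five-membered ring running N8, C1, N2, O9, C3, with no formal charges.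

And what is gone from the left side? Between the drawn atoms, no connection disappears. C1-N2, triple on the left, is a double bond on the right, and N8-C3 drops to a single bond.

Both levels are run on one set of geometries, from B3LYP-D3(BJ)/def2-SVP; the comparison is of electronic energies in the gas phase; reaction energies are differences between the separate, relaxed molecules of the two sides. At M06-2X/def2-TZVP this step's reaction energy is -42.7 kcal/mol; at ωB97M-V/def2-TZVP it is -44.0 kcal/mol: a shift of -1.3 kcal/mol. For this class (74 counted steps), the same change of level shifts the reaction energy by -2.8 kcal/mol in the median, by -3.5 kcal/mol to -1.8 kcal/mol in eight of ten; among those counted, this step lies over that span. For a further step of this class, the reaction energy at ωB97M-V/def2-TZVP is estimated as the one at M06-2X/def2-TZVP less 2.8 kcal/mol, give or take 1.0 kcal/mol, that span's farthest reach from its median; that margin is on the change of level alone. On this step: -42.7 kcal/mol less 2.8 kcal/mol gives -45.5 kcal/mol; the calculation at ωB97M-V/def2-TZVP has -44.0 kcal/mol; 1.5 kcal/mol apart, outside the margin.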